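Let us put the step on the board: `[H]/N=[C:3](\[NH2:2])[C:9](C)(C)[C:7](C)=O>>C[C:9](C)=[C:3]=N.C[C:7](=O)[NH2:2]`. We read four changes off it. C7-N2 forms, C9-C7 breaks, C3-N2 breaks, and C9-C3 rises to a double bond.

Look at what that does to the skeleton. In the reactant, C3 carries the amino nitrogen N2 and an imine nitrogen with its hydrogen. C9 carries two methyl groups and links C3 to C7, the ketone carbon with its oxygen and its own methyl group. N2 moves from C3 to C7, and the chain comes apart at C9-C7. Two molecules leave the step: `C[C:9](C)=[C:3]=N`, in which C9 and C3 are doubly bonded and C3 keeps its remaining nitrogen, and `C[C:7]([NH2:2])=O`, in which C7 holds N2, its oxygen and its methyl group.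

At the saddle point, the reacting atoms C3, N2, C7 and C9 form a ring of four atoms. We have that saddle point and the minima on both sides as optimised at B3LYP-D3(BJ)/def2-SVP, and every other level here is a single point on those geometries.

The questions for the board are plain. How far does the barrier differ from level to level on those structures? Which way does each shift go? How high does the barrier stand at each level? And what energy lies between the two ends of the path?

We fix our convention now: barriers are counted from the minimum at the reactant end of the path; unless something else is named they are given in electronic energy, in the gas phase, at B3LYP-D3(BJ)/def2-SVP. We take the shifts level by level. For the second name on the board, going from B3LYP-D3(BJ)/def2-SVP to B3LYP/def2-SVP//B3LYP-D3(BJ)/def2-SVP, in electronic energy in the gas phase, moves the barrier, counted from the minimum at the reactant end of the path, by 0.3 kcal/mol, which counts as about the same. With the third name, going from B3LYP-D3(BJ)/def2-SVP to M06-2X/def2-TZVP//B3LYP-D3(BJ)/def2-SVP, in electronic energy in the gas phase, raises the barrier, counted from the minimum at the reactant end of the path, by 3.5 kcal/mol. And with the fourth, going from B3LYP-D3(BJ)/def2-SVP to ωB97M-V/def2-TZVP//B3LYP-D3(BJ)/def2-SVP, in electronic energy in the gas phase, raises the barrier, counted from the minimum at the reactant end of the path, by 4.9 kcal/mol.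

Now the barriers themselves, in the same order of levels. Written side by side from the calculation, the barrier in electronic energy above the minimum at the reactant end of the path in the gas phase, always with the saddle point and the minima on both sides as optimised at B3LYP-D3(BJ)/def2-SVP, comes to 62.1 kcal/mol at B3LYP-D3(BJ)/def2-SVP, 62.4 kcal/mol at B3LYP/def2-SVP, 65.7 kcal/mol at M06-2X/def2-TZVP and 67.0 kcal/mol at ωB97M-V/def2-TZVP.

That leaves the two ends of the path. The calculation opens this row with a 16.3 kcal/mol reaction energy in electronic energy between the minima at the two ends of the path at B3LYP-D3(BJ)/def2-SVP in the gas phase. Beside it we write a 14.6 kcal/mol reaction energy in electronic energy between the minima at the two ends of the path at B3LYP/def2-SVP//B3LYP-D3(BJ)/def2-SVP in the gas phase. Next on the board comes a 16.4 kcal/mol reaction energy in electronic energy between the minima at the two ends of the path at M06-2X/def2-TZVP//B3LYP-D3(BJ)/def2-SVP in the gas phase. The row closes with an 18.1 kcal/mol reaction energy in electronic energy between the minima at the two ends of the path at ωB97M-V/def2-TZVP//B3LYP-D3(BJ)/def2-SVP in the gas phase.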